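At the reactant end two molecules lie side by side in a complex, with every bond still as drawn. One is `[CH2:7]=[N+:1]=[N-:5]`, a chain of three heavy atoms: the methylene carbon C7, the central nitrogen N1 with a formal positive charge, and the terminal nitrogen N5 with a formal negative charge. The other is `COC(=O)[C:2]1=[CH:8]C(=O)C=CC1=O`, a six-membered ring with two carbonyl groups and two ring double bonds. One of these double bonds joins C2, which bears the methyl ester group, to C8, which bears a hydrogen.

What has to happen to reach `COC(=O)[C@@:2]12C(=O)C=CC(=O)[C@@H:8]1[CH2:7][N:1]=[N:5]2`? C7-C8 forms and N5-C2 forms. In the drawn structures C7-N1 drops to a single bond and C8-C2 drops to a single bond. The reacting atoms C7, N1, N5, C2 and C8 form a ring of five atoms. In the product C2 and C8 belong both to this new ring and to the carbon ring that was there from the start.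

The drawing leaves several things open. How high is the climb out of the complex? Where on the path does the top lie? Do the two new bonds close side by side, or does one of them run in front of the other? And how do the two ends of the three-atom chain stand when the path is almost through?

Two conventions are needed to read what comes. On the energies: unless something else is named, an energy here is an electronic energy at B3LYP-D3(BJ)/def2-SVP in the gas phase, and a barrier is counted from the complex of the two partners. On the bonds: bond orders are Wiberg bond orders in the IAO basis and charges are IAO charges.

The place to look is the top of the path, and there the two gaps that must close, one at the carbon end of the chain and one at its nitrogen end. In the calculation, 31% into the stretch of the path in which the bonds change, the electronic energy at B3LYP-D3(BJ)/def2-SVP in the gas phase stands at 7.5 kcal/mol above the complex of the two partners; C7-C8 is 2.08 Å long (bond order 0.43), N5-C2 is 2.53 Å long (0.18).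

How high is that top as a barrier? The geometry's own level yields a barrier of 7.5 kcal/mol in electronic energy above the complex of the two partners at B3LYP-D3(BJ)/def2-SVP in the gas phase. A single-point energy on the same geometry comes out as a barrier of 8.1 kcal/mol in electronic energy above the complex of the two partners at ωB97M-V/def2-TZVP//B3LYP-D3(BJ)/def2-SVP in the gas phase.

The two new bonds start from unlike atoms, a carbon on one side and a nitrogen on the other, and they land on unlike carbons, one with a hydrogen and one with the ester group. Which of them runs in front? As for the sequence, along the path N5-C2 lags behind C7-C8.

What is left to look at is the product end. The new ring is by then drawn closed, and the question is how each of its two new edges stands there, in length and in bond order, and where the energy has arrived relative to the complex. The computed path has this to show: 98% into the stretch of the path in which the bonds change, the electronic energy at B3LYP-D3(BJ)/def2-SVP in the gas phase stands at 14.5 kcal/mol below the complex of the two partners; C7-C8 is 1.56 Å long (bond order 0.95), N5-C2 is 1.64 Å long (0.83).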